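The question is which alkyne carbon bonds to which end of the azide when `Cc1ccc([N:8]=[N+:3]=[N-:5])cc1` reacts with `C[C:2]#[C:9]Br`, and what separates the two orientations.

Start with the groups as drawn. The azide chain has three nitrogens: N8 carries the aryl ring, which has a methyl group para to it, N3 is the central atom with the formal positive charge, and N5 is the terminal atom with the formal negative charge. The alkyne has two different ends: C2 bears a methyl group and C9 bears a bromine.

Each end of the azide must find a carbon, and there are two ways to pair them. On the bromo-bearing carbon at substituted nitrogen path, N8-C9 forms and N5-C2 forms, as drawn in `Cc1ccc([N:8]=[N+:3]=[N-:5])cc1.C[C:2]#[C:9]Br>>Cc1ccc(-[n:8]2[n:3][n:5][c:2](C)[c:9]2Br)cc1`; the product is `Cc1ccc(-[n:8]2[n:3][n:5][c:2](C)[c:9]2Br)cc1`. On the bromo-bearing carbon at terminal nitrogen path, N8-C2 forms and N5-C9 forms, as drawn in `Cc1ccc([N:8]=[N+:3]=[N-:5])cc1.C[C:2]#[C:9]Br>>Cc1ccc(-[n:8]2[n:3][n:5][c:9](Br)[c:2]2C)cc1`; the product is `Cc1ccc(-n2nnc(Br)c2C)cc1`. Each product ring holds five atoms, three nitrogens and two carbons. In the one product, bromine stands on the ring carbon bonded to the aryl-bearing nitrogen and methyl on the neighbouring carbon; in the other, the two groups change places.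

Which pairing should have the lower barrier, judging from the structures alone? The forecaster reasoned that the aryl azide would be the more electron-rich partner. It reasoned that the main orbital contact would run from the occupied orbital of the azide into the empty orbital of the alkyne. The forecaster mistakenly thought that this occupied orbital would be largest at N5, though in an azide the larger coefficient is on the substituted nitrogen, here N8. It reasoned that bromine would polarize the empty orbital toward the carbon remote from it. The forecaster thought that N5 should then prefer C2 and that N8 should close onto C9. The forecaster expected that the path with the bromo-bearing carbon at substituted nitrogen would have the lower barrier.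

The setting, unless another is named: electronic energy, ωB97M-V/def2-TZVP//B3LYP-D3(BJ)/def2-SVP, the gas phase, with a barrier measured from the separated molecules. On the two barriers, the blind forecast that the bromo-bearing carbon at substituted nitrogen path would have the lower barrier does not hold: the barrier in electronic energy above the separated molecules at ωB97M-V/def2-TZVP//B3LYP-D3(BJ)/def2-SVP in the gas phase on the bromo-bearing carbon at substituted nitrogen path, 21.3 kcal/mol, and that on the bromo-bearing carbon at terminal nitrogen path, 21.3 kcal/mol, are about the same. Set as a gap, the barrier in electronic energy above the separated molecules at ωB97M-V/def2-TZVP//B3LYP-D3(BJ)/def2-SVP in the gas phase of the bromo-bearing carbon at terminal nitrogen path and that of the bromo-bearing carbon at substituted nitrogen path lie 0.0 kcal/mol apart, which counts as about the same. The bromo-bearing carbon at substituted nitrogen path and the bromo-bearing carbon at terminal nitrogen path lie too close to name a winner.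

What can be said of the transition states themselves? At that of the bromo-bearing carbon at substituted nitrogen path, the reacting atoms form a ring of five atoms. The bond orders are of Wiberg's kind, in the IAO basis and the charges are IAO charges, at B3LYP-D3(BJ)/def2-SVP. The transition state is early in both paths. Taking the forming bonds of each path in turn, at the transition state of the bromo-bearing carbon at substituted nitrogen path, N5-C2 and N8-C9 are about equally far along, and at the transition state of the bromo-bearing carbon at terminal nitrogen path, N5-C9 and N8-C2 are about equally far along. The two paths are about the same in the mean share of their change in bond order that the two forming bonds have made, the charge on N8 and the synchronicity, all at the transition state.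

What differs between the paths is which atoms meet. C9 carries bromine on both paths and C2 carries methyl, while N5 is the terminal nitrogen on both. The charges on these atoms can now be set side by side: the calculation has N5 with a charge of -0.15 e at the transition state of the bromo-bearing carbon at substituted nitrogen path, C9 with a charge of -0.19 e and C2 with a charge of -0.04 e. Across the fork stand N5 with a charge of -0.13 e at the transition state of the bromo-bearing carbon at terminal nitrogen path, C2 with a charge of -0.01 e and C9 with a charge of -0.21 e.

Beyond the transition states lie the two products, and here the reaction energy in electronic energy between the separate, relaxed molecules of the two sides at ωB97M-V/def2-TZVP//B3LYP-D3(BJ)/def2-SVP in the gas phase on the bromo-bearing carbon at substituted nitrogen path, -72.8 kcal/mol, is higher than that on the bromo-bearing carbon at terminal nitrogen path, -74.9 kcal/mol. The comparison ends with a second pair of barriers: the barrier in electronic energy above the separated molecules at B3LYP-D3(BJ)/def2-SVP in the gas phase on the bromo-bearing carbon at substituted nitrogen path, 15.5 kcal/mol, and that on the bromo-bearing carbon at terminal nitrogen path, 16.1 kcal/mol, are about the same.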